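`[CH:3]#[N+:1][CH2-:9].C[C:4](C1CC1)=[CH2:8]`

The forecaster's first thought on seeing the structures was that the three atoms C3, N1 and C9 would add across the double bond between C4 and C8. Reading the drawing for myself: the product is a five-membered ring with a carbon-nitrogen double bond. C3-C4 and C9-C8 form as new bonds, C4-C8 drops to a single bond, and C4 carries a methyl group and a cyclopropyl group while C8 is a bare methylene end. Partner A is `[CH:3]#[N+:1][CH2-:9]`, which bears N1, C3 and C9, and partner B is `[CH2:8]=[C:4](C)C1CC1`, which bears C4 and C8.

The forecaster reasoned that partner A would be very reactive, with a filled frontier orbital lying high. It thought partner B would be a plain hydrocarbon alkene with no activation. Electron flow from partner A into the empty orbital of partner B was thought to be the main interaction. The forecaster judged that interaction to be modest. Partner A should pay little to distort because it would already be bent and soft. The forecaster concluded that the barrier would be low. The methyl and cyclopropyl groups on C4 should get in the way of C3 and so lift that barrier somewhat.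

Next came the shape of the saddle point. The forecaster argued that the two ends of the alkene would behave differently. The forecaster expected C9-C8 at the open end to be the more advanced of the two, and it expected C3-C4 at the substituted carbon to stay long. The cyclopropyl group was thought to tolerate developing positive character at C4, which would let that distance stay long. A low barrier and a strongly exothermic ring closure should mean an early transition state, and the forecaster pictured it close to the separated molecules.

On to the calculation. The path has a single stage. The saddle point carries a single imaginary frequency of 416i cm-1. The optimised structure has C3-C4 measuring 2.42 Å at the transition state. The forecast of 2.50 Å for C3-C4 came out 0.08 Å too long, which counts as a hit. At the other new bond the same structure has C9-C8 measuring 2.44 Å. The forecast of 2.20 Å for C9-C8 came out 0.24 Å too short. For scale, the product has C3-C4 measuring 1.53 Å at the product end of the path and C9-C8 measuring 1.55 Å.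

How far have the bonds come? The bond orders are of Wiberg's kind, in the IAO basis and the charges are IAO charges, at B3LYP-D3(BJ)/def2-SVP. In those terms the saddle point holds a C3-C4 bond order of 0.23 at the transition state and a C9-C8 bond order of 0.26. Alongside them stand a C4-C8 bond order of 1.63 and an N1-C9 bond order of 1.45. C3-C4 has made 24% of its change in bond order, and C9-C8 has made 26% of its change in bond order. On average the two forming bonds stand at 25% of their change in bond order. The blind forecast that the transition state would be early holds: this is an early transition state.

Charge next. Partner A has given up 0.07 e of charge at the transition state, and partner B has taken up 0.07 e of charge at the transition state. Now the frontier orbitals. Partner A has the HOMO of partner A at -5.8 eV at B3LYP-D3(BJ)/def2-SVP and the LUMO of partner A at -0.5 eV at B3LYP-D3(BJ)/def2-SVP. Partner B has the HOMO of partner B at -6.6 eV at B3LYP-D3(BJ)/def2-SVP and the LUMO of partner B at 0.4 eV at B3LYP-D3(BJ)/def2-SVP. The gap from the HOMO of partner A to the LUMO of partner B at B3LYP-D3(BJ)/def2-SVP, 6.2 eV, and the gap from the HOMO of partner B to the LUMO of partner A at B3LYP-D3(BJ)/def2-SVP, 6.2 eV, are about the same.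

Energies come last. What follows is electronic energy at ωB97M-V/def2-TZVP on geometries from B3LYP-D3(BJ)/def2-SVP in the gas phase wherever nothing else is named, with each barrier counted from the separated molecules. The whole step comes with a reaction energy in electronic energy between the separate, relaxed molecules of the two sides at ωB97M-V/def2-TZVP//B3LYP-D3(BJ)/def2-SVP in the gas phase that comes to -74.2 kcal/mol. On the reshaping of the two partners, the electronic distortion energy of partner B at B3LYP-D3(BJ)/def2-SVP in the gas phase, 5.8 kcal/mol, is smaller than that of partner A, 12.0 kcal/mol. At this level, partner A pays more to distort than the forecaster's guess of a small cost suggested. The 12.0 kcal/mol of electronic energy to distort partner A, the 5.8 kcal/mol of electronic energy to distort partner B and the electronic interaction energy of -10.9 kcal/mol between them add up to the barrier of 6.9 kcal/mol in electronic energy above the separated molecules at B3LYP-D3(BJ)/def2-SVP in the gas phase.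

Does the medium move the barrier? Going from the gas phase to the SMD (solvation model based on density) continuum model of acetonitrile at B3LYP-D3(BJ)/def2-SVP, in electronic energy, raises the barrier, counted from the separated molecules, by 1.9 kcal/mol. For the other solvent, going from the gas phase to the SMD (solvation model based on density) continuum model of toluene at B3LYP-D3(BJ)/def2-SVP, in electronic energy, moves the barrier, counted from the separated molecules, by 1.0 kcal/mol, which counts as about the same.

Finally, the same structures across the methods. Keeping the structures of the saddle point and of the minima on both sides as B3LYP-D3(BJ)/def2-SVP gave them, the barrier in electronic energy above the separated molecules in the gas phase is 6.9 kcal/mol at B3LYP-D3(BJ)/def2-SVP, 12.3 kcal/mol at B3LYP/6-31G(d), 5.5 kcal/mol at B3LYP-D3(BJ)/6-31G(d), 6.0 kcal/mol at PBE0-D3(BJ)/def2-SVP and 9.7 kcal/mol at ωB97M-V/def2-TZVP. The blind forecast of 8.0 kcal/mol for the barrier in electronic energy above the separated molecules at ωB97M-V/def2-TZVP//B3LYP-D3(BJ)/def2-SVP in the gas phase came out 1.7 kcal/mol too low, which counts as a hit.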